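`CC(C)(C)[C:2](=[O:3])[Si:8](C)(C)C>>CC(C)(C)[C:2][O:3][Si:8](C)(C)C`

`COc1ccc([C:2](=[O:3])[Si:8](C)(C)C)cc1>>COc1ccc([C:2][O:3][Si:8](C)(C)C)cc1`

Taken from left to right as drawn, each of the two reactions is a 1,2-shift of silicon from carbon to oxygen in an acylsilane.

The two reactions differ in a single group on C2: a tert-butyl group in the tert-butyl member, a 4-methoxyphenyl group in the 4-methoxyphenyl member. On the left-hand side of each reaction stands one acylsilane. Its C2 is a carbonyl carbon, doubly bonded to O3 and singly bonded to Si8, which bears three methyl groups. On the right-hand side stands one molecule in which O3 bridges C2 and Si8. C2 there has two neighbours, O3 and the varied group, and carries no hydrogen. In both members the right-hand side has a bond that the left-hand side lacks: Si8-O3 forms. The Si8-C2 bond is lost, and C2-O3 drops to a single bond. The varied group sits directly on C2 on both sides of each reaction, so it stands on an atom whose bonds change. In the tert-butyl member, C2 is attached to a quaternary carbon bearing three methyl groups. In the 4-methoxyphenyl member, C2 is attached to a carbon of a benzene ring, and the methoxy group stands further off, at the para position of that ring.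

At neither level is a structure relaxed again: reactants and products stand as optimised at B3LYP-D3(BJ)/def2-SVP; right-hand side less left-hand side, taken between the reactant and the product, each at its lowest located minimum: that is either member's reaction energy; the reaction energies compared are electronic ones, for the gas phase; two reaction energies within 1.0 kcal/mol of each other are too close to call; otherwise the more negative one is named as the lower.

At B3LYP/def2-SVP, 27.0 kcal/mol is computed as the reaction energy of the tert-butyl member, 24.8 kcal/mol as that of the 4-methoxyphenyl member; the two differ by 2.2 kcal/mol, with the 4-methoxyphenyl member the lower.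

For the reaction energy at B3LYP-D3(BJ)/def2-SVP the calculation returns 30.4 kcal/mol for the tert-butyl member and 27.6 kcal/mol for the 4-methoxyphenyl member; the two differ by 2.8 kcal/mol, with the 4-methoxyphenyl member the lower.

Run the 4-methoxyphenyl member's reaction forwards and the tert-butyl member's backwards, on paper: the energy of that exchange is the 4-methoxyphenyl member's reaction energy less the tert-butyl member's.

The shifts from B3LYP/def2-SVP to B3LYP-D3(BJ)/def2-SVP are +3.4 kcal/mol (the tert-butyl member) and +2.8 kcal/mol (the 4-methoxyphenyl member): the difference goes from -2.2 kcal/mol to -2.8 kcal/mol, a change of 0.6 kcal/mol.

The count for this class covers 98 pairs built from 80 reactions: a pair's difference changes by a median of 0.3 kcal/mol, against 2.1 kcal/mol for a reaction energy alone, both as sizes; in eight pairs out of ten the change is 0.5 kcal/mol or less; a lower member can be named at B3LYP/def2-SVP in 48 pairs: at B3LYP-D3(BJ)/def2-SVP the same member is lower in 45, the other in none, and the call is too close in 3; this pair is one of the pairs counted for the class.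

Looking ahead to the next pair of this class, the difference at B3LYP-D3(BJ)/def2-SVP can be put equal to the one at B3LYP/def2-SVP, a rule that is off by 0.5 kcal/mol or less eight times out of ten; in 45 of the 48 ranked pairs the lower member stays the same; for a single reaction energy the median shift is 2.1 kcal/mol: at least twice a difference's 0.3 kcal/mol; agreement between the two settings is counted; the accuracy of either level is a separate matter.

In this pair the difference changes by 0.6 kcal/mol, outside the rule's 0.5 kcal/mol; at B3LYP/def2-SVP as at B3LYP-D3(BJ)/def2-SVP, the lower reaction energy belongs to the 4-methoxyphenyl member.

How often such an estimate holds was counted on some computed cases of the class; for further cases it may hold less often.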